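`C=C/[CH:9]=[C:2](OC)\[CH:5]=[CH:7]/[CH3:4]`

The methoxy group sits on C2, a vinyl group sits on C9, and a methyl carbon, C4, ends the chain in the reaction drawn as `C=C/[CH:9]=[C:2](OC)\[CH:5]=[CH:7]/[CH3:4]>>C=C[CH2:9]/[C:2](OC)=[CH:5]\[CH:7]=[CH2:4]`. The step drawn here, read from left to right, is a [1,5]-sigmatropic hydrogen shift. The reactant is an open-chain triene that carries one methoxy group, and its labelled carbons form an unbroken chain: C4, C7, C5, C2, C9. C4 is bonded to C7 and carries H4 and two further hydrogens. C7 and C5 each carry one hydrogen and share a double bond. C5 and C2 are joined by a single bond, and C2 and C9 share the second double bond of the chain. C2 carries no hydrogen: its substituents are the oxygen of the methoxy group, C5 and C9. C9 carries one hydrogen and the vinyl group, whose two unlabelled carbons keep their double bond. As drawn, C2 and C4 stand cis across the double bond between C5 and C7, and the vinyl group and C5 stand cis across the double bond between C2 and C9. Hydrogen H4 passes from one end of the labelled chain to the other: H4-C4 breaks and H4-C9 forms. C4-C7 rises to a double bond, C7-C5 drops to a single bond, C5-C2 rises to a double bond, and C2-C9 drops to a single bond. New in the product are a methylene group at C9, which bears the former H4 and the vinyl group, and a conjugated diene that runs from the methoxy-bearing C2 through C5 and C7 to a methylene end at C4, with C9 and C7 cis across the double bond between C2 and C5. Gas phase, electronic energies, barriers from the reactant at its lowest located minimum; the geometries come from B3LYP-D3(BJ)/def2-SVP. The barrier of this step: 39.5 kcal/mol at B3LYP-D3(BJ)/def2-SVP; 41.0 kcal/mol at ωB97M-V/def2-TZVP; the move, +1.5 kcal/mol. That move has a median of +3.3 kcal/mol in its class (502 steps computed alike) and runs from +0.8 kcal/mol to +4.5 kcal/mol in eight of ten: this step lies inside that span. The barrier at B3LYP-D3(BJ)/def2-SVP with the class's median added came within 2.5 kcal/mol of the barrier at ωB97M-V/def2-TZVP in eight of ten or more of these steps: allow for as much on a next step of the class. Held against this step: the sum, 42.8 kcal/mol, lies 1.8 kcal/mol from the barrier at ωB97M-V/def2-TZVP, 41.0 kcal/mol: inside the allowance.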